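`CC[CH:9]=[N+:8]=[N-:4].C[C:7]1=[CH:1]C1`

Student: If a paper quotes one barrier for this cycloaddition, how far does that number depend on the level behind it?

Tutor: Start with the ring in which the bonds change. At the saddle point the reacting atoms C9, N8, N4, C1 and C7 form a ring of five atoms. Three of them come from the diazo compound `CC[CH:9]=[N+:8]=[N-:4]`, where C9 carries the ethyl group and N4 is the terminal nitrogen with the formal negative charge. The other two come from the methylcyclopropene `C[C:7]1=[CH:1]C1`, where C7 bears the methyl group and C1 bears a hydrogen. Reading the drawn structures, C9-C7 forms and N4-C1 forms. C9-N8 drops to a single bond, and C7-C1 drops to a single bond as well. The product `CC[C@H:9]1[N:8]=[N:4][C@H:1]2C[C@@:7]12C` keeps the small carbon ring of the alkene and has a new ring fused to it along C7-C1.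

Now to your question. The saddle point and the minima on both sides were optimised once, and every other level is a single point on those geometries. For the convention, energies are given in electronic energy at B3LYP-D3(BJ)/def2-SVP in the gas phase, unless something else is named, and a barrier is counted from the separated molecules. How high is the climb at the level of the geometries? The calculation finds a barrier of 6.7 kcal/mol in electronic energy above the separated molecules at B3LYP-D3(BJ)/def2-SVP in the gas phase. What does the step give back? Here the computed answer is a -58.3 kcal/mol reaction energy in electronic energy between the separate, relaxed molecules of the two sides at B3LYP-D3(BJ)/def2-SVP in the gas phase.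

What happens when only the basis set is exchanged? The single points yield a barrier of 5.9 kcal/mol in electronic energy above the separated molecules at B3LYP-D3(BJ)/6-31G(d)//B3LYP-D3(BJ)/def2-SVP in the gas phase. Against the starting value, going from B3LYP-D3(BJ)/def2-SVP to B3LYP-D3(BJ)/6-31G(d)//B3LYP-D3(BJ)/def2-SVP, in electronic energy in the gas phase, moves the barrier, counted from the separated molecules, by 0.8 kcal/mol, which counts as about the same.

Next come three levels that share another functional name. With the same Pople basis as just used, one obtains a barrier of 8.2 kcal/mol in electronic energy above the separated molecules at M06-2X/6-31G(d)//B3LYP-D3(BJ)/def2-SVP in the gas phase. Here going from B3LYP-D3(BJ)/def2-SVP to M06-2X/6-31G(d)//B3LYP-D3(BJ)/def2-SVP, in electronic energy in the gas phase, raises the barrier, counted from the separated molecules, by 1.4 kcal/mol. With diffuse and additional polarisation functions, the result is a barrier of 9.1 kcal/mol in electronic energy above the separated molecules at M06-2X/6-311+G(d,p)//B3LYP-D3(BJ)/def2-SVP in the gas phase. In this case going from B3LYP-D3(BJ)/def2-SVP to M06-2X/6-311+G(d,p)//B3LYP-D3(BJ)/def2-SVP, in electronic energy in the gas phase, raises the barrier, counted from the separated molecules, by 2.4 kcal/mol. For the third of them, going from B3LYP-D3(BJ)/def2-SVP to M06-2X/def2-TZVP//B3LYP-D3(BJ)/def2-SVP, in electronic energy in the gas phase, raises the barrier, counted from the separated molecules, by 4.5 kcal/mol.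

One level remains. For it, going from B3LYP-D3(BJ)/def2-SVP to ωB97X-D/6-311+G(d,p)//B3LYP-D3(BJ)/def2-SVP, in electronic energy in the gas phase, raises the barrier, counted from the separated molecules, by 3.3 kcal/mol.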